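How can one saddle point have several barriers, and what is the barrier of this step?

Take the step as drawn: `n1(-c2[c:7]([O-:2])c3c(cc2)c(=O)n(cc3)Cc2cccc(C(F)(F)F)c2)cnc(c1)C.C([CH2:9][Br:4])=C>>C=C[CH2:9][O:2][c:7]1c2ccn(c(c2ccc1-n1cc(nc1)C)=O)Cc1cc(C(F)(F)F)ccc1.[Br-:4]`. In the substrate, O2 carries the negative charge and sits on C7, a ring carbon; the ring carbon next to C7 bears a five-membered ring with two nitrogens, joined through one of them. In the allyl bromide, C9 is a methylene carbon that holds Br4 and a vinyl group. Comparing the two sides, O2-C9 forms and C9-Br4 breaks, and in the products Br4 stands alone as bromide.

As drawn, the step is a substitution of halide by an aryloxide.

Three things are open. How high does the saddle point lie? Does that height stay put when the kind of energy changes? And does it stay put when the zero of the count moves?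

To begin, counting starts at the separated molecules, with gas-phase electronic energy, unless said otherwise. Behind both geometries and energies stands OrbMol v2, which is a neural network potential. On that footing the calculation gives a barrier of 3.5 kcal/mol in electronic energy above the isolated molecules. The path was followed from a single initial conformer.

The next kind to look at is free energy, with its low modes handled after Grimme. In that treatment each vibration's entropy lies between that of a harmonic oscillator and that of a free rotor, a softer vibration standing nearer the rotor, while zero-point energy and enthalpy stay harmonic. The computed result is a barrier of 17.0 kcal/mol in free energy (low modes after Grimme, 1 atm and 298 K) above the separated molecules. For this step, free energy in place of electronic energy raises the barrier measured from the isolated molecules by 13.5 kcal/mol.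

Now the last question: from where is the count made? The two partners have a minimum of their own as a pair, and the count can begin there. That zero gives a barrier of 14.8 kcal/mol in electronic energy above the complex of the two partners. In the step at hand, the electronic barrier is 11.3 kcal/mol higher from the partners' complex than from the separate molecules. On the free-energy side, the same pair gives a barrier of 15.1 kcal/mol in free energy above the two partners' complex. The potential was fitted to ωB97M-V/def2-TZVPD.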